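Trust nothing that cannot be read off the drawing, so start there. On the left stands `CC(=O)[C:7]#[N+:4][S-:2]`: C7 carries an acetyl group and is triply bonded to N4, and N4 bears S2. This molecule has a formal positive charge on N4 and a formal negative charge on S2. Its partner is `C[C:3](c1c(F)c(F)c(F)c(F)c1F)=[O:5]`, where C3 carries a methyl group and a pentafluorophenyl ring and is doubly bonded to O5. On the right stands `CC(=O)[C:7]1=[N:4][S:2][C@:3](C)(c2c(F)c(F)c(F)c(F)c2F)[O:5]1`, which holds a five-membered ring and no formal charges.

As drawn, from left to right, this step is a 1,3-dipolar cycloaddition of a nitrile sulfide to a carbonyl group.

Comparing the two sides, two bonds form: C7-O5 and S2-C3. The triple bond C7-N4 is drawn as a double bond on the right, and O5-C3 drops to a single bond. N4 takes up no new partner and stays between C7 and S2. C3 ends up with four different groups around it, namely the methyl group, the ring, O5 and S2, and the product is drawn with one configuration there. The acetyl group stays on C7 throughout.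

None of that says how the atoms behave on the way, and a drawing proves nothing about energy. A sceptic wants the terms stated: what follows is electronic energy at B3LYP-D3(BJ)/def2-SVP in the gas phase, with each barrier counted from the complex of the two partners, wherever nothing else is named. Likewise, the bond orders are of Wiberg's kind, in the IAO basis and the charges are IAO charges.

How far apart are C7 and O5, and S2 and C3, at a point low on the climb? Once 23% of the stretch of the path in which the bonds change lies behind, the electronic energy at B3LYP-D3(BJ)/def2-SVP in the gas phase has come to 9.2 kcal/mol above the complex of the two partners; C7-O5 measures 2.18 Å (bond order 0.12), S2-C3 measures 2.82 Å (0.14).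

Where, then, does the transition state lie? The transition state lies at 47% of the stretch of the path in which the bonds change.

How high is it? The calculation finds a barrier of 13.1 kcal/mol in electronic energy above the complex of the two partners at B3LYP-D3(BJ)/def2-SVP in the gas phase. Beside it stands a barrier of 15.0 kcal/mol in electronic energy above the complex of the two partners at ωB97M-V/def2-TZVP//B3LYP-D3(BJ)/def2-SVP in the gas phase. The path has a single stage.

How far have the two new bonds come at the transition state? At the transition state the two forming bonds stand, on average, at 35% of their change in bond order; under 40% counts as early and over 60% as late, so it is early; the per cent of the stretch measures something else, the place on the way.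

And on the far side of the transition state, how do C7-O5 and S2-C3 stand? Once 75% of the stretch of the path in which the bonds change lies behind, the electronic energy at B3LYP-D3(BJ)/def2-SVP in the gas phase has come to 0.7 kcal/mol above the complex of the two partners; C7-O5 measures 1.49 Å (bond order 0.86), S2-C3 measures 2.39 Å (0.62). From the point at 75% of that stretch the energy has 17.0 kcal/mol yet to fall to the minimum at the product end of the path. The calculation gives a reaction energy of -16.3 kcal/mol in electronic energy between the minima at the two ends of the path at B3LYP-D3(BJ)/def2-SVP in the gas phase. B3LYP-D3(BJ)/def2-SVP puts this step's reaction energy too high: on the same geometries ωB97M-V/def2-TZVP gives -26.4 kcal/mol.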